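Today you get one reactant and two ways of cutting it, and the fork is the place to begin. The reactant is `C[C:5](=O)[O:8][C:1](=O)[C:3](N)=O`: an acetyl carbon C5, a bridging oxygen O8, a carbonyl carbon C1, and behind it the amide carbon C3. In both channels C1-C3 breaks, and in both a small molecule built around C1 is expelled. What differs is which other bond to O8 goes, and which atom C3 is bonded to in the product.

Channel 2 reads `C[C:5](=O)[O:8][C:1](=O)[C:3](N)=O>>C[C:5](=O)[C:3](N)=O.O=[C:1]=[O:8]`. Here C5-O8 breaks and C5-C3 forms, a new carbon-carbon bond. O8 stays with C1, and C1-O8 rises to a double bond in the carbon dioxide that is expelled. The reacting atoms form a ring of four atoms at the transition state.

Channel 1 reads `C[C:5](=[O:6])[O:8][C:1](=[O:4])[C:3](N)=O>>[O+:4]#[C-:1].C[C:5]([O:6][C:3](N)=O)=[O:8]`. Here C1-O8 breaks, and C1 keeps only O4, as carbon monoxide. The acetyl carbonyl oxygen O6 takes up the amide carbon: C3-O6 forms. In the drawn structures C5-O6 drops to a single bond, C5-O8 rises to a double bond and C1-O4 rises to a triple bond. The ring of reacting atoms has five members.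

What do you want to know? How far has each bond come at each saddle point, how high is each barrier, and what goes with the gap between them?

One word on the yardstick: the charges are IAO charges and the bond orders are of Wiberg's kind, in the IAO basis, at B3LYP-D3(BJ)/def2-SVP on the data set's geometries.

Take channel 2. For the two breaking bonds, C5-O8 has made 75% of its change in bond order at the transition state of channel 2, and C1-C3 has made 52% of its change in bond order. And the new bond? There C5-C3 has made 27% of its change in bond order. Set side by side, C5-O8 is further along than C5-C3 at the transition state of channel 2, and C1-C3 is further along than C5-C3 at the transition state of channel 2.

Now channel 1. For the bonds around C1, C1-O8 has made 63% of its change in bond order at the transition state of channel 1, and C1-C3 has made 33% of its change in bond order. For the new bond to oxygen, C3-O6 has made 56% of its change in bond order. Against the shared bond, C3-O6 is further along than C1-C3 at the transition state of channel 1. On where the saddle points stand as a whole, the transition state is central in both channels.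

Now you need energies, and a convention for them: what follows is electronic energy at B3LYP-D3/TZVP in the gas phase wherever nothing else is named, with each barrier counted from the reactant as the data set optimised it on its own. The energies are the RGD1 data set's own, at B3LYP-D3/TZVP; the set assigned each saddle point to its reaction with a trained classifier and reports no path followed from any of them at a DFT level; bond orders and charges are ours, at B3LYP-D3(BJ)/def2-SVP on the data set's geometries.

How high are the two barriers? The computed result is that from channel 1 to channel 2 the barrier in electronic energy at B3LYP-D3/TZVP in the gas phase (above the reactant as the data set optimised it on its own) goes up by 9.4 kcal/mol, from 47.5 kcal/mol to 56.9 kcal/mol. The verdict is then short: channel 1 has the lower barrier of the two channels told here.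

And the two product sides? Here the reaction energy in electronic energy at B3LYP-D3/TZVP in the gas phase (between the molecules of the two sides, each as the data set optimised it on its own) on channel 1, 7.0 kcal/mol, is higher than that on channel 2, -12.3 kcal/mol.

What sets the two saddle points apart? Look at C1, the carbon that is expelled in both: the charge on C1 at the transition state of channel 2, 0.55 e, is more positive than that at the transition state of channel 1, 0.34 e. Then look at the one bond that breaks in both channels: the share of its change in bond order that C1-C3 has made at the transition state of channel 2, 52%, is larger than that at the transition state of channel 1, 33%. Does the share of C1-C3 go along with the barrier here?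

In this pair the lower barrier in electronic energy at B3LYP-D3/TZVP in the gas phase goes with the smaller share of its change in bond order that C1-C3 has made at the transition state.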